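Right, I start at the reactant end of the path, with the two molecules as drawn. One is `N#CCN=[N+]=[N-]`. With labels it reads `N#CC[N:9]=[N+:1]=[N-:2]`. I see a chain of three nitrogens, N9, N1 and N2. N9 carries the cyanomethyl group. The formal plus charge stands on N1, the formal minus charge on N2. The other molecule is `CC#COC`, with labels `CO[C:8]#[C:4]C`. Its carbon-carbon triple bond is C4-C8. C4 carries a methyl group, and C8 carries a methoxy group.

As drawn, from left to right, this step is a 1,3-dipolar cycloaddition of an azide to an alkyne.

Now I read the other end of the arrow, `CO[c:8]1[n:2][n:1][n:9](CC#N)[c:4]1C`. I walk round the ring: C8, N2, N1, N9, C4, and back to C8. That makes five ring atoms. N9 keeps the cyanomethyl group, C4 keeps the methyl group, and C8 keeps the methoxy group. N1 stays between N2 and N9, as it stood in the chain. So I have my two new bonds. N9-C4 forms, and N2-C8 forms. The methyl-bearing carbon ends up on the nitrogen with the cyanomethyl group, and the methoxy-bearing carbon ends up on the terminal nitrogen of the chain.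

Two more bonds belong on my list. By bond order is meant the Wiberg bond order in the IAO basis. By that measure, N1-N2 and C4-C8 both go down in the calculation. The cyano group stands on no bond of my list, so I set it aside.

I write down what is open. Where on the path does the transition state lie? How high is it? Do the two new bonds change together, or one after the other? I take these in turn.

Energies are given in electronic energy at B3LYP-D3(BJ)/def2-SVP in the gas phase, unless something else is named, and a barrier is counted from the complex of the two partners.

I fix my eyes on the two gaps in the structure, N9-C4 and N2-C8. At 25% of the stretch of the path in which the bonds change the electronic energy at B3LYP-D3(BJ)/def2-SVP in the gas phase is 23.8 kcal/mol above the complex of the two partners, with N9-C4 at 2.27 Å (bond order 0.23), N2-C8 at 2.26 Å (0.26).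

Where is the transition state? The transition state lies at 25% of the stretch of the path in which the bonds change. Judged by how far the bond changes have come, the transition state is early.

How high is it? The calculation gives a barrier of 23.8 kcal/mol in electronic energy above the complex of the two partners at B3LYP-D3(BJ)/def2-SVP in the gas phase. Right beside it I put a barrier of 28.6 kcal/mol in electronic energy above the complex of the two partners at ωB97M-V/def2-TZVP//B3LYP-D3(BJ)/def2-SVP in the gas phase.

Now the pair of new bonds. Do they change together? N2-C8 and N9-C4 are about equally far along at the transition state. Along the path the bonds change in one stage.

I note that and go on along the stretch. Where does each new bond reach its midpoint? N9-C4 is half changed at 54% of the stretch of the path in which the bonds change. N2-C8 is half changed at 52% of that stretch.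

I move on to the ring atoms once more. What lengths and bond orders do the two new bonds have at the next place I stop? At 97% of the stretch of the path in which the bonds change the electronic energy at B3LYP-D3(BJ)/def2-SVP in the gas phase is 59.0 kcal/mol below the complex of the two partners, with N9-C4 at 1.46 Å (bond order 1.13), N2-C8 at 1.40 Å (1.23). At 97% of that stretch the path is not yet at its end: the energy there lies 15.3 kcal/mol above the minimum at the product end of the path. The calculation gives a reaction energy of -74.3 kcal/mol in electronic energy between the minima at the two ends of the path at B3LYP-D3(BJ)/def2-SVP in the gas phase.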